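`O=C1CC[N+:3](=[CH2:1])[N-:8]1.C[C:6]#[C:4]c1ccoc1`

The two reactions differ in one group only: the group on C4, at one end of the carbon-carbon triple bond, is 3-furyl in one member and pentafluorophenyl in the other. The 3-furyl group is a five-membered ring with one oxygen, bound through a ring carbon. The pentafluorophenyl group is a six-membered carbon ring with fluorine on each of its five remaining carbons. The 3-furyl member is drawn as `O=C1CC[N+:3](=[CH2:1])[N-:8]1.C[C:6]#[C:4]c1ccoc1>>C[C:6]1=[C:4](c2ccoc2)[CH2:1][N:3]2CCC(=O)[N:8]21`, and the pentafluorophenyl member as `O=C1CC[N+:3](=[CH2:1])[N-:8]1.C[C:6]#[C:4]c1c(F)c(F)c(F)c(F)c1F>>C[C:6]1=[C:4](c2c(F)c(F)c(F)c(F)c2F)[CH2:1][N:3]2CCC(=O)[N:8]21`.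

Where does this group sit relative to the reacting atoms? The partner of both alkynes is `[CH2:1]=[N+:3]1CCC(=O)[N-:8]1`, a five-membered ring with N3 and N8 side by side. N3 carries the positive formal charge and the methylene end C1, and N8 carries the negative formal charge. Two bonds form: C1-C4 and N8-C6. C1-N3 drops to a single bond, and C4-C6, triple in the reactant, is drawn double in the product `C[C:6]1=[C:4](c2ccoc2)[CH2:1][N:3]2CCC(=O)[N:8]12`. The varied group therefore stands directly on an atom that gains a bond, and its neighbour C6, bearing the methyl group, gains the other.

What does the exchange of this group do to the barrier? What follows is electronic energy at ωB97M-V/def2-TZVP on geometries from B3LYP-D3(BJ)/def2-SVP in the gas phase, with each barrier counted from the complex of the two partners, wherever nothing else is named. Going from the pentafluorophenyl member to the 3-furyl member raises the barrier in electronic energy above the complex of the two partners at ωB97M-V/def2-TZVP//B3LYP-D3(BJ)/def2-SVP in the gas phase by 2.7 kcal/mol, from 17.5 kcal/mol to 20.2 kcal/mol.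

What do the two saddle points look like? Distances come straight from the optimised structures; by bond order is meant the Wiberg bond order in the IAO basis, at B3LYP-D3(BJ)/def2-SVP. C4 carries the varied group, and the bond to ask about at the outset is therefore C1-C4, with N8-C6 beside it. The optimised structures have lengths of 2.17 Å for C1-C4 and 2.32 Å for N8-C6 at the transition state of the 3-furyl member, and lengths of 2.19 Å for C1-C4 and 2.23 Å for N8-C6 at the transition state of the pentafluorophenyl member.

How do the two members compare at C4 itself? The two members are about the same in the C1-C4 distance and the mean share of their change in bond order that the two forming bonds have made, all at the transition state.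

Where along the path do the saddle points stand? The transition state is early in both members.

What, then, of N8-C6, the new bond at the neighbour of the varied position? N8-C6 at the transition state of the 3-furyl member, 2.32 Å, is longer than that bond at the transition state of the pentafluorophenyl member, 2.23 Å.

How evenly do the two forming bonds change in each member? The synchronicity at the transition state of the pentafluorophenyl member, 0.89, is larger than that at the transition state of the 3-furyl member, 0.79.

Where does the step end, once both bonds have closed? The reaction energy in electronic energy between the minima at the two ends of the path at ωB97M-V/def2-TZVP//B3LYP-D3(BJ)/def2-SVP in the gas phase for the 3-furyl member, -49.0 kcal/mol, is higher than that for the pentafluorophenyl member, -50.7 kcal/mol.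

Does the N8-C6 distance go along with the barrier in this pair?

In this pair the lower barrier in electronic energy above the complex of the two partners at ωB97M-V/def2-TZVP//B3LYP-D3(BJ)/def2-SVP in the gas phase goes with the shorter N8-C6 distance at the transition state.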